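Question: which bonds change when this ring gives off carbon dioxide, and what do two calculations on one set of geometries say of the barrier?

Answer: in the reaction as drawn, `O=[c:5]1[o:6][c:4](-c2ccc(Cl)cc2)[n:2][s:3]1>>O=[C:5]=[O:6].Clc1ccc([C:4]#[N+:2][S-:3])cc1`, a chlorophenyl group with its chlorine para to the ring bond sits on C4, and an exocyclic carbonyl oxygen sits on C5. The step drawn here, read from left to right, is a loss of carbon dioxide from a 1,3,4-oxathiazol-2-one to a nitrile sulfide.

The reactant `O=[c:5]1[o:6][c:4](-c2ccc(Cl)cc2)[n:2][s:3]1` is a five-membered ring that runs C5, O6, C4, N2, S3 and back to C5. It holds three heteroatoms. C4 stands between O6 and N2 and bears the aryl group. C5 stands between O6 and S3 and bears the carbonyl oxygen. N2 and S3 carry no substituent, and the reactant carries no formal charge.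

Two bonds break, C4-O6 and S3-C5, and no new sigma bond forms between separate atoms. These two ring bonds share no atom, and cutting both divides the ring into two pieces: C5 with O6 on one side, and the chain C4, N2, S3 on the other. The nitrogen-sulfur bond stays in place, and the aryl group stays on C4.

C5-O6 rises to a double bond, which gives C5 two double bonds to oxygen in the carbon dioxide molecule `O=C=O`. The other product, `[S-:3][N+:2]#[C:4]c1ccc(Cl)cc1`, is an open chain in which C4-N2 is a triple bond. N2 bears a formal positive charge, and the terminal S3 bears a formal negative charge.

Geometries from B3LYP-D3(BJ)/def2-SVP; on them electronic energies in the gas phase, barriers from the reactant at its lowest located minimum. From B3LYP-D3(BJ)/def2-SVP to B3LYP-D3(BJ)/def2-TZVP this step's barrier goes from 34.2 kcal/mol to 33.7 kcal/mol: by -0.5 kcal/mol. Among the 170 steps of its class computed alike the median move is -0.6 kcal/mol; between -1.0 kcal/mol and -0.3 kcal/mol lie eight of ten: this step lies inside that span. In eight of ten or more of these steps the class's median, added to the barrier at B3LYP-D3(BJ)/def2-SVP, gave the barrier at B3LYP-D3(BJ)/def2-TZVP to within 0.4 kcal/mol: on a next step of the class computed alike allow for that much. This step's own sum, 33.6 kcal/mol, misses its barrier at B3LYP-D3(BJ)/def2-TZVP by 0.1 kcal/mol: within the allowance; taken as it is, the barrier at B3LYP-D3(BJ)/def2-SVP misses that at B3LYP-D3(BJ)/def2-TZVP by 0.5 kcal/mol; this step is one of the 170 steps counted. This step's barrier is better taken from ωB97M-V/def2-TZVP, which on the same geometries gives 42.0 kcal/mol.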